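Look first at what sits on the reacting atoms in this drawing: `[CH2:8]=[O+:4][O-:6].C=CC(=O)[CH:2]=[CH2:1]>>C=CC(=O)[C@H:2]1[O:6][O:4][CH2:8][CH2:1]1`. As drawn, from left to right, this step is a 1,3-dipolar cycloaddition of a carbonyl oxide to an alkene. Which molecule is which? On the left, `[CH2:8]=[O+:4][O-:6]` is the carbonyl oxide, a chain of three atoms: the methylene carbon C8 is double-bonded to O4, which bears the formal positive charge, and O6 at the end of the chain bears the formal negative charge. Beside it stands `C=CC(=O)[CH:2]=[CH2:1]`, divinyl ketone. Here C1 is a terminal methylene carbon double-bonded to C2, and C2 bears one hydrogen and the carbonyl group, whose carbon carries a second vinyl group. What is new on the right? C8-C1 forms and O6-C2 forms. No bond is lost outright: C8-O4 drops to a single bond, and C1-C2 drops to a single bond. The product, `C=CC(=O)[C@@H:2]1[CH2:1][CH2:8][O:4][O:6]1`, has a five-membered ring with two neighbouring oxygens and no formal charges. C2 is now a ring carbon and a stereocentre, bearing the carbonyl group. All energies are electronic energies in the gas phase; only the level of the energy changes: the geometries are those of B3LYP-D3(BJ)/def2-SVP; a reaction energy is the difference between the separate, relaxed molecules of the two sides. This step's reaction energy is -67.8 kcal/mol at B3LYP-D3(BJ)/def2-SVP and -71.4 kcal/mol at ωB97M-V/def2-TZVP, a shift of -3.6 kcal/mol. Over 241 counted steps of this class, the same change of level shifts the reaction energy by -4.2 kcal/mol in the median, by -5.1 kcal/mol to -3.0 kcal/mol in eight of ten; this step, one of those counted, lies inside that span. As to a further step of the class, its reaction energy at B3LYP-D3(BJ)/def2-SVP less 4.2 kcal/mol stands for the one at ωB97M-V/def2-TZVP, give or take 1.2 kcal/mol (how far the span above reaches from its median); the margin tells how well the one level can stand in for the other in this class, not how accurate either is. For this step the rule yields -67.8 kcal/mol less 4.2 kcal/mol, that is -72.0 kcal/mol; the value computed at ωB97M-V/def2-TZVP is -71.4 kcal/mol; 0.6 kcal/mol apart, inside the margin.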